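`C1CCCCC1c1c2ccc(C(=O)[NH:1][C@:8]3([CH2:2][CH2:6][CH2:5][N:4]([CH3:3])[CH2:7]3)[C:9](=O)Nc3ccc(/C=C/C(O)=O)cc3)cc2n(C)c1-c1ccccn1`

The part that moves is the saturated ring C5-C6-C2-C8-C7-N4 of `C1CCCCC1c1c2ccc(C(=O)[NH:1][C@:8]3([CH2:2][CH2:6][CH2:5][N:4]([CH3:3])[CH2:7]3)[C:9](=O)Nc3ccc(/C=C/C(O)=O)cc3)cc2n(C)c1-c1ccccn1`. The motion is a piperidine ring moving out of its chair. The ring nitrogen N4 carries the methyl carbon C3. The ring carbon C8 is a stereocentre with no hydrogen, and it carries two amide arms. Through N1 and a carbonyl, the first arm leads to a methylindole bearing a cyclohexyl ring and a pyridine ring. Through the carbonyl carbon C9 and an amide nitrogen, the second leads to a benzene ring with a propenoic acid chain. Behind the coordinates and energies stands OrbMol v2, which is a neural network potential. The ring atoms C2, C5, C6 and C7 are methylene carbons, and C7 stands between the two substituted ring atoms, bonded to both C8 and N4. The drawing leaves several questions open. Which way do the groups on C8 and N4 point in the starting chair? What shape does the ring reach? How deep is the ring's pucker along the way, and what happens to the geometry at N4? How much energy does the passage take?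

The chair is the one in which N1 on C8 is axial, C9 on C8 is equatorial and C3 on N4 is equatorial. A chair with an axial group need not be the lower of the ring's two chairs. The two minima are a chair and a twist-boat. The ring's puckering amplitude reads 0.61 Å at the top of the barrier, against 0.59 Å in the chair and 0.78 Å in the twist-boat. The sum of the three bond angles at N4 reads 340° at the top of the barrier, against about 330° in the chair and about 335° in the twist-boat. Barriers start from the starting minimum, as gas-phase electronic energy. The passage out of the chair crosses an 11.5 kcal/mol barrier. One initial conformer underlies the barrier. Counted from the start, the final form is 7.8 kcal/mol higher. The potential approximates ωB97M-V with def2-TZVPD. The twist-boat faces a barrier of 3.7 kcal/mol for the way back. Other ways out of this chair, and the other chair, were not computed.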